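A carbon shifting over three atoms: that was the forecaster's first thought on seeing the structures. I take it from there, one step after another.

I read the drawing myself first. The reactant is `[H]/N=[C:9](/[C:6](C)=[CH:5]\N)[C@H:8](C)N`. The product is `C[C:6]([CH:5](N)[CH:8](C)N)=[C:9]=N`. C8 carries a methyl group and an amino group. In the reactant C8 is bonded to C9. In the product C8 is bonded to C5. So C8-C9 breaks and C8-C5 forms. The atoms C8, C9, C6 and C5 make a ring of four atoms at the transition state. That much is plain from the drawing.

Now the forecaster's reasoning. The forecaster pictured C8 bridging C5 and C9 with partial bonding to both. It reasoned that orbital overlap for such a shift would be poor, and that a saturated migrating carbon could not easily twist to use its back lobe. The barrier was therefore expected to be high. The forecaster thought the amino group on C8 would ease positive character at the migrating carbon. It thought the amino group on C5 would help the forming bond. Both effects were expected to trim the barrier without changing its character. The forecaster argued that the reactant would have a conjugation that the product should lack. It concluded that the transition state would look like the product. The forming bond was expected to be relatively advanced and the breaking bond considerably stretched, and the breaking one was expected to be somewhat the longer of the two.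

I commit to geometry before energy. How far apart are the atoms at the saddle point? The calculation gives lengths of 2.46 Å for C8-C5 and 2.44 Å for C8-C9 at the transition state. I set the two distances side by side: C8-C5 at the transition state, 2.46 Å, and C8-C9, 2.44 Å, are about the same.

Next, how much bonding is in those contacts? A convention comes in here: charges are IAO charges and bond orders are Wiberg bond orders in the IAO basis, at B3LYP-D3(BJ)/def2-SVP on the data set's geometries. The calculation gives C8-C5 with a bond order of 0.30 at the transition state and C8-C9 with a bond order of 0.30. On how far each has come: C8-C5 has made 30% of its change in bond order, and C8-C9 has made 69% of its change in bond order. On the average: the two forming and breaking bonds have made 50% of their change in bond order on average. The other two ring bonds show C9-C6 with a bond order of 1.51 and C6-C5 with a bond order of 1.21.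

Now I need energies, and a convention for them: what follows is electronic energy at B3LYP-D3/TZVP in the gas phase wherever nothing else is named, with each barrier counted from the reactant as the data set optimised it on its own. The saddle point and the energies, at B3LYP-D3/TZVP, come from the RGD1 data set, which assigned the saddle point to this reaction with a trained classifier and reports no path followed from it at a DFT level; ours, on the data set's geometries, are the bond orders and charges, at B3LYP-D3(BJ)/def2-SVP. How high is the climb? The calculation gives a barrier in electronic energy at B3LYP-D3/TZVP in the gas phase (above the reactant as the data set optimised it on its own) that comes to 78.8 kcal/mol. Where does the product stand? The calculation gives a reaction energy in electronic energy at B3LYP-D3/TZVP in the gas phase (between the molecules of the two sides, each as the data set optimised it on its own) that comes to 17.2 kcal/mol. For the way back the calculation gives a reverse barrier of 61.7 kcal/mol in electronic energy at B3LYP-D3/TZVP in the gas phase (above the product as the data set optimised it on its own).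

Now item by item. On the forming bond: the blind forecast of 2.12 Å for C8-C5 at the transition state came out 0.34 Å too short. On the breaking bond: the forecast of 2.28 Å for C8-C9 came out 0.16 Å too short. On the place of the saddle point: the blind forecast that the transition state would be late does not hold: the saddle point is central. On the height of the climb: the blind forecast of 47.0 kcal/mol for the barrier in electronic energy at B3LYP-D3/TZVP in the gas phase (above the reactant as the data set optimised it on its own) came out 31.8 kcal/mol too low.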